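On the board we have `[CH:3]#[N+:8][CH2-:9].CC(C)(C)OC(=O)[C:4](C)=[CH2:7]>>CC(C)(C)OC(=O)[C@@:4]1(C)[CH2:9][N:8]=[CH:3][CH2:7]1`. Let us read it atom by atom. C4 carries a methyl group and the tert-butyl ester group, and its double bond runs to C7, a methylene end. In the other partner, C3 bears one hydrogen and a triple bond to N8, which has the formal positive charge. N8 is bonded to C9, a methylene carbon with the formal negative charge. C3-C7 forms, C9-C4 forms, and C7-C4 drops to a single bond. The product as drawn has a five-membered ring with a carbon-nitrogen double bond in it.

As drawn, from left to right, this step is a 1,3-dipolar cycloaddition of a nitrile ylide to an alkene.

What would the drawing alone suggest? The forecaster reasoned that the dipole would be nucleophilic and the double bond electron-poor through its ester, so the pairing of orbitals should be strong and the intrinsic barrier low. The forecaster thought the join of C9 to C4 should cost something, since C4 would become a quaternary carbon. It reasoned that this direction would also go against the orbital preference (probably a mistake, since the nitrile carbon, C3, is usually the nucleophilic end of such an ylide and here joins the electrophilic C7), and that the ester and methyl groups would have to pass close to the dipole. The forecaster expected the reactivity of this dipole to keep the barrier low all the same. The forecaster expected the ring closure to be exothermic, with two sigma bonds and a carbon-nitrogen double bond replacing two pi systems and a formally zwitterionic dipole. It thought the lost conjugation of the alkene with the ester and the new quaternary carbon should trim that release.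

Let us fix our terms: what follows is electronic energy at ωB97M-V/def2-TZVP on geometries from B3LYP-D3(BJ)/def2-SVP in the gas phase, with each barrier counted from the separated molecules, wherever nothing else is named.

The calculation arrives at a barrier of 2.7 kcal/mol in electronic energy above the separated molecules at ωB97M-V/def2-TZVP//B3LYP-D3(BJ)/def2-SVP in the gas phase.

The blind forecast of 6.0 kcal/mol for the barrier in electronic energy above the separated molecules at ωB97M-V/def2-TZVP//B3LYP-D3(BJ)/def2-SVP in the gas phase proved 3.3 kcal/mol too high.

Now we walk through the kinds of energy at this one saddle point. Zero-point energy comes in, and we have a barrier of 4.0 kcal/mol in electronic energy with zero-point energy above the separated molecules at ωB97M-V/def2-TZVP//B3LYP-D3(BJ)/def2-SVP in the gas phase. Enthalpy gives a barrier of 3.5 kcal/mol in enthalpy above the separated molecules at ωB97M-V/def2-TZVP//B3LYP-D3(BJ)/def2-SVP in the gas phase. Moving to free energy, we reach a barrier of 16.0 kcal/mol in free energy (harmonic, 1 atm) above the separated molecules at ωB97M-V/def2-TZVP//B3LYP-D3(BJ)/def2-SVP in the gas phase. Treating the low modes after Grimme leaves us with a barrier of 16.3 kcal/mol in free energy (low modes after Grimme, 1 atm) above the separated molecules at ωB97M-V/def2-TZVP//B3LYP-D3(BJ)/def2-SVP in the gas phase.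

For a free energy meant for dissolved molecules, the standard state is the reference concentration at which every species is counted, in place of the reference pressure of a gas. On that footing the harmonic treatment gives a barrier of 14.1 kcal/mol in free energy (harmonic, 1 M) above the separated molecules at ωB97M-V/def2-TZVP//B3LYP-D3(BJ)/def2-SVP in the gas phase. With the low modes after Grimme, we write down a barrier of 14.4 kcal/mol in free energy (low modes after Grimme, 1 M) above the separated molecules at ωB97M-V/def2-TZVP//B3LYP-D3(BJ)/def2-SVP in the gas phase.

Now for where the step leads. We have a reaction energy that comes to -61.1 kcal/mol in electronic energy between the minima at the two ends of the path at B3LYP-D3(BJ)/def2-SVP in the gas phase. The calculation gives a reaction energy that comes to -69.5 kcal/mol in electronic energy between the minima at the two ends of the path at ωB97M-V/def2-TZVP//B3LYP-D3(BJ)/def2-SVP in the gas phase. We also get a reaction energy that comes to -75.6 kcal/mol in electronic energy between the separate, relaxed molecules of the two sides at ωB97M-V/def2-TZVP//B3LYP-D3(BJ)/def2-SVP in the gas phase. The blind forecast of -58.0 kcal/mol for the reaction energy in electronic energy between the separate, relaxed molecules of the two sides at ωB97M-V/def2-TZVP//B3LYP-D3(BJ)/def2-SVP in the gas phase proved 17.6 kcal/mol too high.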